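`C[N+:4](=[CH2:6])[C-:1](C#N)[C:5](C1CCC1)=[O:3]>>C[N:4]1[CH2:6][O:3][C:5](C2CCC2)=[C:1]1C#N`

`C[N+:4](=[CH2:6])[C-:1](C#N)[CH:5]=[O:3]>>C[N:4]1[CH2:6][O:3][CH:5]=[C:1]1C#N`

One class holds both reactions shown: taken from left to right as drawn, either one is a ring closure of an acyl azomethine ylide to a 4-oxazoline.

Same in the cyclobutyl member and the hydrogen member: the left-hand side is an open chain with a formal plus charge on N4 and a formal minus charge on C1. N4 carries a methyl group and has a double bond to the methylene end, C6. C1 carries the cyano group and is joined to the carbonyl carbon C5, whose double bond goes to O3. The right-hand side of each member is a neutral five-membered ring with a carbon-carbon double bond in it. Going round: N4, C6, O3, C5, C1, back to N4. New on the right: C6-O3, the bond that closes the ring. No bond is gone outright, but the drawing changes in three places: N4-C6 drops to a single bond, C5-O3 drops to a single bond, and C1-C5 rises to a double bond. The one changed group stands on C5: a cyclobutyl ring, attached through one of its ring carbons, in the cyclobutyl member, and a hydrogen atom in the hydrogen member. It stays on C5 on both sides, so it sits directly on an atom whose bonds change. On the right-hand side, O3 stands between C5 and C6.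

Which member has the lower, that is the more negative, reaction energy is said only for differences above 1.0 kcal/mol; the four numbers rest on the structures optimised in the gas phase; for both members the reaction energy is taken between the reactant and the product, each at its lowest located minimum, right-hand side less left-hand side; the four reaction energies are electronic energies, computed at B3LYP-D3(BJ)/def2-SVP.

In the gas phase the reaction energy of the cyclobutyl member is -2.7 kcal/mol and that of the hydrogen member -0.3 kcal/mol: the cyclobutyl member is lower in reaction energy by 2.4 kcal/mol.

In a conductor-like polarizable continuum model of acetonitrile, 1.7 kcal/mol is computed as the reaction energy of the cyclobutyl member, 3.9 kcal/mol as that of the hydrogen member; the difference comes to 2.2 kcal/mol, and the lower value belongs to the cyclobutyl member.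

The difference, the hydrogen member's reaction energy less the cyclobutyl member's, is itself a reaction energy: that of a formal exchange, the hydrogen member's reaction run forwards and the cyclobutyl member's run backwards.

The step from the gas phase to the conductor-like model of acetonitrile changes the reaction energy of the cyclobutyl member by +4.4 kcal/mol and that of the hydrogen member by +4.2 kcal/mol: the difference goes from +2.4 kcal/mol to +2.2 kcal/mol, a change of 0.2 kcal/mol.

Within the class (30 counted pairs from 33 reactions), signs aside, the median is 4.0 kcal/mol for a reaction energy's shift and 0.6 kcal/mol for a difference's change, and 0.7 kcal/mol bounds the change in eight pairs out of ten; a lower member is named in the gas phase in 23 pairs; in the conductor-like model of acetonitrile that member stays lower in 21, gives way in none, and the call is too close in 2; this pair was itself counted for the class.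

Looking ahead to the next pair of this class, the difference in the conductor-like model of acetonitrile can be put equal to the one in the gas phase, a rule that is off by 0.7 kcal/mol or less eight times out of ten; of the 23 ranked pairs the ranking survives in 21; single reaction energies are shifted at least twice as much, 4.0 kcal/mol against 0.6 kcal/mol in the median; the 0.7 kcal/mol reflects how the differences scatter, not how accurate the continuum model is.

Carried over unchanged, this pair's difference would be off by 0.2 kcal/mol, within the 0.7 kcal/mol allowed; in the gas phase as in the conductor-like model of acetonitrile, the lower reaction energy belongs to the cyclobutyl member.

How often such an estimate holds was counted on some computed cases of the class; for further cases it may hold less often.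

The gas-phase reaction energies are better taken from ωB97M-V/def2-TZVP, which on the same geometries gives -8.2 kcal/mol for the cyclobutyl member and -7.3 kcal/mol for the hydrogen member. By those values the two reaction energies are too close to rank. In acetonitrile, by the same solvent shifts as above, they become -3.8 kcal/mol for the cyclobutyl member and -3.1 kcal/mol for the hydrogen member, so there the two reaction energies are too close to rank. In acetonitrile each step is therefore downhill, not uphill.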